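`[Cu:3]<-1([B:5]2OC(C)(C)C(O2)(C)C)(<-[CH:2](CN([C@H](C(N)=O)CN2CC2)CC=C)=[CH2:1]1)<-[C:4]1N(c2c(cc(cc2C)C)C)C=CN1c1c(C)cc(cc1C)C`

The aziridine ring at the end of its methylene arm, the primary amide on the stereocentre, the free allyl group on the tertiary amine and the pinacol ring on B5 all pass through this step untouched, and the carbene carbon C4 stays on Cu3. A copper boryl complex holding an alkene side-on turns into an alkyl copper complex: `[Cu:3]<-1([B:5]2OC(C)(C)C(O2)(C)C)(<-[CH:2](CN([C@H](C(N)=O)CN2CC2)CC=C)=[CH2:1]1)<-[C:4]1N(c2c(cc(cc2C)C)C)C=CN1c1c(C)cc(cc1C)C>>[Cu:3](<-[C:4]1N(c2c(C)cc(cc2C)C)C=CN1c1c(C)cc(cc1C)C)[C@H:2]([CH2:1][B:5]1OC(C(C)(O1)C)(C)C)CN([C@H](C(N)=O)CN1CC1)CC=C`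

The ligands of Cu3 at the start include a dimesityl imidazolylidene carbene. Beside it on the metal sit the boryl boron B5 and the alkene C2-C1, whose inner carbon C2 carries the methylene leading to the tertiary amine. What happens here is the shift of a boryl group from copper to the end carbon of a bound alkene. In the end drawing, C2 is a stereocentre on Cu3, and its methylene C1 carries the pinacol boronate. As drawn, C1-B5 forms while Cu3-B5 and Cu3-C1 break. OrbMol v2 (a neural network potential) produced the structures and energies; OrbMol v2 imitates ωB97M-V/def2-TZVPD, and a small network trained at this level on like steps corrected energies and geometries alike.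

Does the opposite orientation of the alkene enter this account? The drawing set the direction of addition, the calculation did not choose it, and the direction that puts Cu3 on C1 is not part of this account. Do the free allyl group or the aziridine ring compete for the boryl group? No other reactive group of the molecule was tried. Which spin state holds along the path? The complex was taken as a singlet at all three points.

What do the contacts of Cu3 do across the three points? In the starting form Cu3-B5 is 2.05 Å, at the top of the barrier 2.09 Å. Cu3-C1 is 2.01 Å in the starting form, 2.01 Å at the top of the barrier and 2.91 Å in the final form. Cu3-C2 goes from 2.11 Å in the starting form to 2.01 Å at the top of the barrier and to 1.95 Å in the final form, and Cu3-C4 goes from 1.96 Å through 1.90 Å at the top of the barrier to 1.92 Å. At the top of the barrier C2-C1 measures 1.49 Å; it is 1.39 Å in the starting form and 1.55 Å in the final form. What does the new bond to boron look like? In the final form C1-B5 is 1.56 Å; the saddle-point length of C1-B5 is left out, as the method fixes it less well.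

What does the step cost, and what does it release? Barriers count from the starting form, as gas-phase electronic energy. The path from the first minimum runs over a 10.9 kcal/mol barrier. The barrier belongs to one starting conformer. The second minimum sits 23.4 kcal/mol below the first, which leaves 34.3 kcal/mol for the reverse step.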